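How high is the barrier for this ring to move? We put the drawing on the board and start from it: `[CH2:7]1[CH2:4][N:6]([CH2:1][CH2:5][CH:3]1[C@H:2](c1c(ncnc1)Cc1ccccc1)O)S(=O)(C)=O`.

We read a piperidine ring. N6 is bonded to C1 and to C4, C1 continues to C5, C4 continues to C7, and C5 and C7 both meet at C3, across the ring from N6. The neural network potential OrbMol v2 gave both energies and geometries. N6 carries a methanesulfonyl group, with its sulfur bonded directly to the ring nitrogen. C3 carries C2, a carbon bearing a hydroxyl group and a pyrimidine ring, and that pyrimidine holds a benzyl group on the carbon beside its bond to C2.

The step is a piperidine ring moving out of its chair. The atoms that fold are C4, C7, C3, C5, C1 and N6, which is the whole ring, and the sulfonyl group on N6 and the substituted carbon C2 on C3 ride along with them.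

The drawing leaves several questions open, and we write them down. Where does C2 sit on C3 at the outset? What shape does the ring reach? Does the geometry at N6 change along the way? How far has the ring puckered at the top of the path? Where does the end lie against the start?

In the chair, C2 on C3 is equatorial. The ring starts as a chair and finishes as a twist-boat. The sum of the three bond angles at N6 goes from about 350° in the chair to 351° at the saddle and to about 355° in the twist-boat. At the transition state the ring's puckering amplitude comes to 0.58 Å; it is 0.57 Å in the chair and 0.75 Å in the twist-boat.

We now turn from shape to energy. The potential was built to copy ωB97M-V in def2-TZVPD. We mark the zero on the board and set out the path from there. Numbers mean gas-phase electronic energy, counted from the first minimum, unless said otherwise. The ring climbs a 9.6 kcal/mol barrier in electronic energy. The barrier comes from one initial conformer. We also write down a barrier of 10.3 kcal/mol in free energy at 298 K, Grimme's treatment of low modes. Counted from the start, the final form is 5.5 kcal/mol higher in electronic energy. In free energy at 298 K the end lies at 5.3 kcal/mol against the start. The ring then faces a barrier of 4.1 kcal/mol in electronic energy for the way back. This is the first leg of a ring inversion; the way on to the other chair was not computed.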